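Let us put up the bonds to be made and broken, with the whole step beside them: `CC(=O)c1ccc([C:2]2=[CH:7][O:9][C:3]2(C)C)cc1>>CC(=O)c1ccc([C:2]([CH:7]=[O:9])=[C:3](C)C)cc1`. O9-C3 breaks. The drawing shows no new bond between atoms that start apart. What we see instead is a rewriting of the bonds that stay: O9-C7 rises to a double bond, C2-C3 rises to a double bond, and C7-C2 drops to a single bond.

Look at the left side of the arrow. The reactant has a four-membered ring, made of three carbons and one oxygen, with a carbon-carbon double bond inside it. C3 carries two methyl groups, C2 carries the benzene ring with its acetyl group, and C7 carries one hydrogen. On the right side, the ring is gone and C7 and O9 make up an aldehyde group.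

The step drawn here, read from left to right, is a four-electron ring opening of a 2H-oxete.

Now we have some questions for the board. How high is the pass from this ring to the opened product? From which point do we count that height? And how far does the number move when the same geometries are scored by another method?

For the energies, the level is ωB97M-V/def2-TZVP//B3LYP-D3(BJ)/def2-SVP in the gas phase and the energies are given in electronic energy, unless something else is named; a barrier is counted from the reactant at its lowest located minimum. For the climb to the saddle point, the calculation finds a 27.8 kcal/mol barrier in electronic energy above the reactant at its lowest located minimum at ωB97M-V/def2-TZVP//B3LYP-D3(BJ)/def2-SVP in the gas phase.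

We can start the count from another point. The path running out of the saddle point ends, on the reactant side, in a minimum of its own, and from there we have a 27.7 kcal/mol barrier in electronic energy above the minimum at the reactant end of the path at ωB97M-V/def2-TZVP//B3LYP-D3(BJ)/def2-SVP in the gas phase.

Next we leave the geometries alone and change only the method that scores them. With the saddle point and the minima on both sides kept as optimised at B3LYP-D3(BJ)/def2-SVP, the barrier in electronic energy above the reactant at its lowest located minimum in the gas phase comes to 23.9 kcal/mol at B3LYP-D3(BJ)/def2-SVP, 24.4 kcal/mol at B3LYP/6-31G(d), 23.4 kcal/mol at B3LYP-D3(BJ)/6-31G(d), 27.7 kcal/mol at PBE0-D3(BJ)/def2-SVP and 27.8 kcal/mol at ωB97M-V/def2-TZVP.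

Each of these alternatives can now stand against the method that produced the geometries. One alternative swaps the basis set and removes the dispersion term, and there in electronic energy in the gas phase, the change from B3LYP-D3(BJ)/def2-SVP to B3LYP/6-31G(d)//B3LYP-D3(BJ)/def2-SVP moves the barrier, counted from the reactant at its lowest located minimum, by 0.5 kcal/mol, which counts as about the same. Another swaps the basis set alone, and there in electronic energy in the gas phase, the change from B3LYP-D3(BJ)/def2-SVP to B3LYP-D3(BJ)/6-31G(d)//B3LYP-D3(BJ)/def2-SVP moves the barrier, counted from the reactant at its lowest located minimum, by 0.5 kcal/mol, which counts as about the same. A third keeps the basis set and swaps the functional, and there in electronic energy in the gas phase, the change from B3LYP-D3(BJ)/def2-SVP to PBE0-D3(BJ)/def2-SVP//B3LYP-D3(BJ)/def2-SVP raises the barrier, counted from the reactant at its lowest located minimum, by 3.8 kcal/mol.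

Where does the step lead, once the ring has opened? We write down a reaction energy in electronic energy between the minima at the two ends of the path at B3LYP-D3(BJ)/def2-SVP in the gas phase that comes to -18.1 kcal/mol. We close with a reaction energy in electronic energy between the minima at the two ends of the path at ωB97M-V/def2-TZVP//B3LYP-D3(BJ)/def2-SVP in the gas phase that comes to -16.1 kcal/mol.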